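In `Fc1ccccc1[C:1](=[CH2:7])[N-:9][N+:3]#[C:5]c1ccccc1>>Fc1ccccc1[C:1]1=[N:9][N:3]=[C:5](c2ccccc2)[CH2:7]1`, an ortho-fluorophenyl group sits on C1, next to the reacting methylene carbon C7, and an unsubstituted phenyl group sits on C5, the other reacting carbon. As drawn, from left to right, this step is a 1,5-electrocyclisation of an N-vinyl nitrile imine. The reactant is an open-chain molecule whose backbone runs C7, C1, N9, N3, C5. C7 is a methylene end, carrying two hydrogens and doubly bonded to C1. C1 is singly bonded to its aryl ring and to N9, which bears a formal negative charge. N9 is singly bonded to N3, which bears a formal positive charge and is triply bonded to C5. C5 has two neighbours in the reactant, N3 and a carbon of its phenyl ring, and it carries no hydrogen. The two formal charges stand on adjacent nitrogens, and the molecule as a whole is neutral. The product is a five-membered ring built from C1, N9, N3, C5 and C7, with no formal charge on any atom. Its two nitrogens are adjacent ring atoms, and C7 is the one ring atom with hydrogens, a methylene between C1 and C5. The new bond is C5-C7, which joins the two ends of the chain and closes the ring. No bond is lost outright. C1-C7 drops to a single bond, N9-C1 rises to a double bond, and C5-N3, triple in the reactant, is double in the product. By reaction energy is meant the difference between the reactant and the product, each at its lowest located minimum; both levels are run on one set of geometries, from B3LYP-D3(BJ)/def2-SVP; electronic energies in the gas phase are used throughout. At B3LYP/def2-SVP this step's reaction energy is -41.9 kcal/mol; at B3LYP-D3(BJ)/def2-SVP it is -43.9 kcal/mol, a shift of -2.0 kcal/mol. For this class (133 counted steps), the median shift is -1.5 kcal/mol, with eight of ten between -2.1 kcal/mol and -0.7 kcal/mol; among those counted, this step lies inside that span. With a further step of this class in hand, the reaction energy at B3LYP-D3(BJ)/def2-SVP is estimated as the one at B3LYP/def2-SVP less 1.5 kcal/mol; the margin is 0.8 kcal/mol, as far as that span reaches from the median; it is the shift's spread that the margin measures: how near either level comes to the true value is another matter. On this step: -41.9 kcal/mol less 1.5 kcal/mol gives -43.4 kcal/mol; the value computed at B3LYP-D3(BJ)/def2-SVP is -43.9 kcal/mol; the difference, 0.5 kcal/mol, is inside the margin. On the same geometries the more reliable ωB97M-V/def2-TZVP gives this step a reaction energy of -54.5 kcal/mol.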